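Student: Which bonds change in this step, and how high is its barrier?

Tutor: Let us start from the drawing, `C[C:1](=[O:6])[NH:7][CH:5]([OH:9])[CH3:4]>>C[C:1]([OH:6])([NH:7][CH:5]=[O:9])[CH3:4]`. On the left, C1 is a carbonyl carbon: it bears a methyl group, a double bond to O6 and a single bond to N7. N7 carries one hydrogen and links C1 to C5. C5 bears one hydrogen, the methyl carbon C4 and the hydroxyl oxygen O9, and O9 carries H9. In this step a carbon-carbon bond forms, a hydrogen-oxygen bond forms, a carbon-carbon bond breaks, a hydrogen-oxygen bond breaks, a carbon-oxygen single bond becomes a double bond and a carbon-oxygen double bond becomes a single bond; the steps of its class, steps that start from one molecule, taken from two public data sets and computed anew, all share this pattern of bonds between the same elements. The class takes in which changing bonds share an atom and leaves out all else in a structure; in size the members go up to 10 non-hydrogen atoms.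

Now put labels on those changes. The reactant is one open chain, with an acetyl group on the nitrogen, and C1 and C5 are the two carbons bonded to N7. C5-C4 breaks and C4-C1 forms: the methyl carbon C4, bonded to C5 on the left, is bonded to C1 on the right, across N7. O9-H9 breaks and O6-H9 forms, with the hydrogen H9 passing between the two oxygens. C5-O9 rises to a double bond, and C1-O6 drops to a single bond. In the product, `C[C:1]([CH3:4])([OH:6])[NH:7][CH:5]=[O:9]`, C1 bears two methyl groups and a hydroxyl group, O6 with the former H9, and C5 is a formyl carbon with a double bond to O9.

Measured from the minimum at the reactant end of the path, the two barriers share one level, B3LYP-D3(BJ)/def2-SVP, which also gave geometries and harmonic frequencies; the gas counts as ideal, 1 atm, 298.15 K; in this class one molecule passes through the saddle point. Three terms lead from the electronic barrier to the free energy of activation: zero-point energy, thermal enthalpy, and minus the temperature times the entropy, each as a change. In free energy the barrier of this step reads 82.4 kcal/mol, in electronic energy 84.3 kcal/mol: they differ by the correction, -1.9 kcal/mol. Counted over 162 of the class's steps, the correction has a median of -2.6 kcal/mol; the middle four fifths reach from -4.0 kcal/mol to -1.5 kcal/mol; the step told here lies inside that range. With 2.6 kcal/mol taken off, the electronic barrier met the barrier in free energy within 1.4 kcal/mol in at least four of five counted steps; the same serves for a further step of the class. Here: 84.3 kcal/mol less 2.6 kcal/mol leaves 81.7 kcal/mol, against 82.4 kcal/mol computed: 0.7 kcal/mol apart, inside the margin.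

How often such an estimate holds was counted on some computed cases of the class; for further cases it may hold less often.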